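The frontier orbitals open this step, `COC[C:5]#[N+:9][N-:3]C.CN(C)[C:4]#[N:6]>>COC[c:5]1[n:9][n:3](C)[c:4](N(C)C)[n:6]1`, in which partner A is `C[N-:3][N+:9]#[C:5]COC`, which bears N3, C5 and N9, and partner B is `CN(C)[C:4]#[N:6]`, which bears C4 and N6. Partner A has the HOMO of partner A at -6.0 eV at B3LYP-D3(BJ)/def2-SVP and the LUMO of partner A at -0.5 eV at B3LYP-D3(BJ)/def2-SVP. Partner B has the HOMO of partner B at -6.6 eV at B3LYP-D3(BJ)/def2-SVP and the LUMO of partner B at 1.0 eV at B3LYP-D3(BJ)/def2-SVP.

Which filled orbital lies closer to an empty orbital across the pair? The gap from the HOMO of partner B to the LUMO of partner A at B3LYP-D3(BJ)/def2-SVP, 6.2 eV, is smaller than the gap from the HOMO of partner A to the LUMO of partner B at B3LYP-D3(BJ)/def2-SVP, 7.0 eV.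

As drawn, from left to right, this step is a 1,3-dipolar cycloaddition of a nitrile imine to a cyano group.

Which bonds have to form? The product is a five-membered ring of C5, N9, N3, C4 and N6, and it needs two new bonds, C5-N6 and N3-C4. Each of them joins an atom of partner A to an atom of partner B. C5 carries the methoxymethyl group, N3 carries a methyl group, and C4 carries the dimethylamino group. Partner A is drawn with a positive charge on N9 and a negative charge on N3. C5-N9 and N6-C4 are both drawn as triple bonds in the partners. Do the two new bonds grow at one pace, and what becomes of the triple bonds meanwhile?

Where do the reacting atoms stand at the saddle point? The optimised structure has 1.96 Å for C5-N6 and 2.55 Å for N3-C4 at the transition state. The ring of the product carries a C5-N6 distance of 1.37 Å at the product end of the path and an N3-C4 distance of 1.36 Å.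

How far has each new bond come? To count this, charges are IAO charges and bond orders are Wiberg bond orders in the IAO basis, at B3LYP-D3(BJ)/def2-SVP. The bond order of C5-N6 at the transition state, 0.36, is larger than that of N3-C4, 0.12. C5-N6 has covered 28% of the way to its product bond order at the transition state, and N3-C4 has covered 10% of the way to its product bond order. Along the path N3-C4 lags behind C5-N6. The bonds drawn triple in the partners show a C5-N9 bond order of 1.93 at the transition state and an N6-C4 bond order of 2.51.

Where does the saddle point lie between the two ends of the path? The two forming bonds have made 19% of their change in bond order on average, and the saddle point is early. Does an intermediate stand on the way to the ring? The path has a single stage.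

Which way has charge moved by then? Partner B has given up 0.13 e of charge at the transition state, and partner A has taken up 0.13 e of charge at the transition state.

How high is the pass? Unless the sentence names something else, read every energy as electronic energy at ωB97M-V/def2-TZVP on geometries from B3LYP-D3(BJ)/def2-SVP in the gas phase and every barrier as measured from the complex of the two partners. The calculation gives a barrier of 14.0 kcal/mol in electronic energy above the complex of the two partners at ωB97M-V/def2-TZVP//B3LYP-D3(BJ)/def2-SVP in the gas phase.

What does it cost to bend each partner into its shape at the saddle point? The electronic distortion energy of partner A at B3LYP-D3(BJ)/def2-SVP in the gas phase, 17.8 kcal/mol, is larger than that of partner B, 2.0 kcal/mol. Against that cost stands an electronic interaction energy of -17.5 kcal/mol between the two distorted partners at the transition state at B3LYP-D3(BJ)/def2-SVP in the gas phase.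

Where does the step end, once both new bonds are in place? The path ends with a reaction energy that comes to -80.0 kcal/mol in electronic energy between the minima at the two ends of the path at ωB97M-V/def2-TZVP//B3LYP-D3(BJ)/def2-SVP in the gas phase.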